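Question: for the hydrogen shift `Fc1ccc([C@H:4]2[CH:5]=[CH:6][CH:3]=[CH:9]2)cc1>>Fc1ccc([C:4]2=[CH:5][CH:6]=[CH:3][CH2:9]2)cc1`, how high is the barrier, and which numbers can that word stand for?

Read the drawn structures. In `Fc1ccc([CH:4]2[CH:5]=[CH:6][CH:3]=[CH:9]2)cc1` the ring carbon C4 carries the hydrogen H4 and the para-fluorophenyl group, and it stands between C5 and C9 of a five-membered ring with two double bonds. In `Fc1ccc([C:4]2=[CH:5][CH:6]=[CH:3][CH2:9]2)cc1` the former H4 sits on C9. H4-C4 breaks and H4-C9 forms. C4-C5 rises to a double bond, and C5-C6 drops to a single bond. C6-C3 rises to a double bond, and C3-C9 drops to a single bond.

The forecaster reasoned that the ring keeps C4 and C9 close, so that the hydrogen would have a short way to go. It thought that the aryl group on C4 should stabilise the delocalised electrons at the saddle point, and it expected the barrier to lie somewhat under that of the unsubstituted ring. The fluorine was thought to be too remote to matter. For the reaction energy, the forecaster argued that the product should join the aryl ring to the diene through C4, which would make the step release energy.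

Now an energy is needed, and its convention comes with it: the level is ωB97M-V/def2-TZVP//B3LYP-D3(BJ)/def2-SVP in the gas phase and the energies are given in electronic energy, unless something else is named; a barrier is counted from the reactant at its lowest located minimum. The saddle point stands for a 24.4 kcal/mol barrier in electronic energy above the reactant at its lowest located minimum at ωB97M-V/def2-TZVP//B3LYP-D3(BJ)/def2-SVP in the gas phase. On this height, the blind forecast of 23.0 kcal/mol for the barrier in electronic energy above the reactant at its lowest located minimum at ωB97M-V/def2-TZVP//B3LYP-D3(BJ)/def2-SVP in the gas phase was 1.4 kcal/mol too low, which counts as a hit. The blind forecast of -5.0 kcal/mol for the reaction energy in electronic energy between the separate, relaxed molecules of the two sides at ωB97M-V/def2-TZVP//B3LYP-D3(BJ)/def2-SVP in the gas phase was 0.1 kcal/mol too low, which counts as a hit.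

The same saddle point is then quoted in the other kinds of energy. As to the vibrational ground level, going from electronic energy to electronic energy with zero-point energy at B3LYP-D3(BJ)/def2-SVP in the gas phase lowers the barrier, counted from the reactant at its lowest located minimum, by 2.3 kcal/mol. The enthalpy of activation is the difference in heat content between the saddle point and the reactant, thermal energy at the chosen temperature included. The calculation finds a 21.9 kcal/mol barrier in enthalpy above the reactant at its lowest located minimum at ωB97M-V/def2-TZVP//B3LYP-D3(BJ)/def2-SVP in the gas phase. Next comes a 22.4 kcal/mol barrier in free energy (harmonic, 1 atm) above the reactant at its lowest located minimum at ωB97M-V/def2-TZVP//B3LYP-D3(BJ)/def2-SVP in the gas phase. With the other treatment of the low modes and the other standard state, the answer is a 22.3 kcal/mol barrier in free energy (low modes after Grimme, 1 M) above the reactant at its lowest located minimum at ωB97M-V/def2-TZVP//B3LYP-D3(BJ)/def2-SVP in the gas phase.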